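I read the structures first. The reaction as drawn is `CO[C:8](=[CH2:5])[O:2][CH2:1][C:9](c1ccncc1)=[CH2:7]>>CO[C:8]([CH2:5][CH2:7][C:9](c1ccncc1)=[CH2:1])=[O:2]`. C8 carries a methoxy group, the methylene C5 and O2. O2 is bonded to C1, C1 is bonded to C9, and C9 holds a pyridyl ring and the methylene C7. That is the 4-pyridyl member. The other member is `C=C(OC)OCC(=C)c1cccnc1`, the 3-pyridyl member. Only the place of the ring nitrogen differs.

Now the bonds. C5-C7 forms and O2-C1 breaks. C8-O2 rises to a double bond, and so does C1-C9. C5-C8 drops to a single bond, and so does C9-C7. The reacting atoms form a ring of six: C1, O2, C8, C5, C7 and C9.

Where is the change? The ring sits on C9. C9 is bonded to C7, which gains the new bond, and to C1, which loses its bond to O2. C9 itself is an end of neither C5-C7 nor O2-C1. The nitrogen stands further off, inside the ring.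

The forecaster reasoned that the shift would have some polar character. It reasoned that electron density should pass from the C5 end into the allyl part, a polarity that is probably mistaken, since in a Claisen transition state the allyl part is usually partly positive. On that premise, the forecaster argued that a more electron-poor ring on C9 would speed the shift by stabilising negative character at the allyl end. The forecaster thought the 4-pyridyl ring would be the stronger acceptor, and it expected the 4-pyridyl member to have the lower barrier. The forecaster reasoned that the ring nitrogen would be remote from the reacting atoms, so the gap should be small.

Unless something else is named, barriers are counted from the reactant at its lowest located minimum and given in electronic energy, in the gas phase, at ωB97M-V/def2-TZVP//B3LYP-D3(BJ)/def2-SVP. The blind forecast that the 4-pyridyl member would have the lower barrier does not hold: the barrier in electronic energy above the reactant at its lowest located minimum at ωB97M-V/def2-TZVP//B3LYP-D3(BJ)/def2-SVP in the gas phase for the 4-pyridyl member, 23.9 kcal/mol, is higher than that for the 3-pyridyl member, 22.4 kcal/mol. Now the size of the effect: the blind forecast of 0.7 kcal/mol for the gap by which the 4-pyridyl member would lie below the other, both barriers taken in electronic energy above the reactant at its lowest located minimum at ωB97M-V/def2-TZVP//B3LYP-D3(BJ)/def2-SVP in the gas phase, came out 2.2 kcal/mol too large. In the calculation, the barrier in electronic energy above the reactant at its lowest located minimum at ωB97M-V/def2-TZVP//B3LYP-D3(BJ)/def2-SVP in the gas phase of the 3-pyridyl member lies 1.5 kcal/mol below that of the 4-pyridyl member.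

I go to the transition states and take C5-C7 now. C7 is bonded to the ring carrier C9. C5-C7 at the transition state of the 3-pyridyl member, 2.40 Å, is longer than that bond at the transition state of the 4-pyridyl member, 2.33 Å. I take O2-C1 next. C1 is bonded to C9 as well. O2-C1 at the transition state of the 3-pyridyl member, 1.82 Å, is longer than that bond at the transition state of the 4-pyridyl member, 1.77 Å.

How far has each bond come? The bond orders are of Wiberg's kind, in the IAO basis, at B3LYP-D3(BJ)/def2-SVP. The two members are about the same in the share of its change in bond order that C5-C7 has made and the share of its change in bond order that O2-C1 has made, all at the transition state. And the place on the path? The transition state is early in both members.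

Where does the step end? The reaction energy in electronic energy between the reactant and the product, each at its lowest located minimum at ωB97M-V/def2-TZVP//B3LYP-D3(BJ)/def2-SVP in the gas phase for the 3-pyridyl member, -38.3 kcal/mol, is lower than that for the 4-pyridyl member, -37.2 kcal/mol.

A second pair of barriers comes from the calculation: the barrier in electronic energy above the reactant at its lowest located minimum at B3LYP-D3(BJ)/def2-SVP in the gas phase for the 4-pyridyl member, 20.5 kcal/mol, is higher than that for the 3-pyridyl member, 18.1 kcal/mol.

Does the barrier go with the C5-C7 distance at the transition state in this pair?

In this pair the lower barrier in electronic energy above the reactant at its lowest located minimum at ωB97M-V/def2-TZVP//B3LYP-D3(BJ)/def2-SVP in the gas phase goes with the longer C5-C7 distance at the transition state.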